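`CC(C)(C)[N:5]=[N+:8]=[N-:3].COC[CH:9]=[CH2:2]>>COC[C@H:9]1[N:5](C(C)(C)C)[N:8]=[N:3][CH2:2]1`

`C[Si](C)(C)[N:5]=[N+:8]=[N-:3].COC[CH:9]=[CH2:2]>>COC[C@H:9]1[N:5]([Si](C)(C)C)[N:8]=[N:3][CH2:2]1`

The two reactions shown share their class: either one, taken from left to right as drawn, is a 1,3-dipolar cycloaddition of an azide to an alkene.

One group separates the two reactions: N5 carries a tert-butyl group in the tert-butyl member and a trimethylsilyl group in the trimethylsilyl member. The left-hand side of each reaction holds two molecules. One is the azide, a chain of N5, N8 and N3 with double bonds N5-N8 and N8-N3, a formal positive charge on N8 and a formal negative charge on N3. The other is allyl methyl ether, whose C9-C2 double bond has a methoxymethyl group on C9 and a methylene end at C2. The right-hand side of each reaction holds one molecule, a five-membered ring of N5, N8, N3, C2 and C9 that bears no formal charges. In both members the right-hand side has two bonds that the left-hand side lacks: N5-C9 and N3-C2. N5-N8 drops to a single bond, and C9-C2 drops to a single bond. The changed group is bonded directly to N5 on both sides, so it sits on an atom whose bonds change: the azide end on the left-hand side, and on the right-hand side the ring nitrogen joined to C9 and N8.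

The reaction energies compared come from the single level B3LYP-D3(BJ)/def2-SVP, for the gas phase; the four numbers rest on the structures optimised at B3LYP-D3(BJ)/def2-SVP, on which the harmonic frequencies are computed at the same level; for both members the reaction energy is taken between the separate, relaxed molecules of the two sides, right-hand side less left-hand side; lower means more negative or less positive, and a lower member is named only where the two differ by more than 1.0 kcal/mol; in the free energies the temperature is 298.15 K and each molecule is an ideal gas at 1 atm; two molecules end as one in both reactions: translation and rotation are given up for vibration, a loss of entropy that the free energy counts and the electronic energy does not.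

In electronic energy the tert-butyl member shows a reaction energy of -28.1 kcal/mol, the trimethylsilyl member one of -26.0 kcal/mol; the two differ by 2.1 kcal/mol, with the tert-butyl member the lower.

The tert-butyl member has a reaction energy of -9.4 kcal/mol in free energy, the trimethylsilyl member one of -7.4 kcal/mol: a difference of 2.0 kcal/mol, and the tert-butyl member lies lower.

The difference, the trimethylsilyl member's reaction energy less the tert-butyl member's, is itself a reaction energy: that of a formal exchange, the trimethylsilyl member's reaction run forwards and the tert-butyl member's run backwards.

From electronic energy to free energy, +18.7 kcal/mol is the shift of the tert-butyl member's reaction energy and +18.6 kcal/mol that of the trimethylsilyl member's; the difference was +2.1 kcal/mol and becomes +2.0 kcal/mol: a change of 0.1 kcal/mol.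

In this class, where 490 pairs of 505 reactions are counted, a reaction energy shifts by 17.6 kcal/mol in the median, a difference by 0.4 kcal/mol (sizes only); eight in ten differences change by 0.7 kcal/mol at most; a lower member can be named in electronic energy in 350 pairs: in free energy the same member is lower in 320, the other in 1, and the call is too close in 29; this pair was itself counted.

For a pair of the class that was not counted, the difference in electronic energy is kept as the estimate in free energy, with 0.7 kcal/mol either way covering eight cases out of ten; the lower member stays the lower in 320 of 350 pairs that can be ranked; the 0.4 kcal/mol of a difference compares with 17.6 kcal/mol for a reaction energy on its own: at least double; the accuracy of the harmonic treatment is not what these counts test.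

For this pair the rule is off by 0.1 kcal/mol, a miss within the 0.7 kcal/mol that covers eight pairs in ten; the ranking is the same both times: the tert-butyl member lies lower in electronic energy and in free energy.

How often such an estimate holds was counted on some computed cases of the class; for further cases it may hold less often.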